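Two bonds have to be made in `C[C:2]#[N+:6][CH2-:9].C[C:3]#[C:8]c1ccccn1>>C[C:2]1=[N:6][CH2:9][C:8](c2ccccn2)=[C:3]1C`: C2-C3 and C9-C8. As drawn, from left to right, this step is a 1,3-dipolar cycloaddition of a nitrile ylide to an alkyne. The ylide `[CH2-:9][N+:6]#[C:2]C` is a chain of three heavy atoms: C2 carries a methyl group and is triple-bonded to N6, which bears the formal positive charge, and N6 is joined to C9, a methylene carbon with the formal negative charge. The alkyne `C[C:3]#[C:8]c1ccccn1` has its triple bond between C3 and C8; C3 carries a methyl group, and C8 carries a pyridine ring through the ring carbon next to the ring nitrogen. Of the two possible pairings, the one drawn joins the methyl-bearing C2 to the methyl-bearing C3, and the methylene carbon C9 to the pyridine-bearing C8. The product `C[C:2]1=[N:6][CH2:9][C:8](c2ccccn2)=[C:3]1C` holds a new five-membered ring of C2, C3, C8, C9 and N6 and has no formal charges; C2 and N6 share a carbon-nitrogen double bond, and C3-C8 is a double bond of the ring. Measured from the separated molecules, the two barriers share one level, B3LYP-D3(BJ)/def2-SVP in the gas phase, which also gave geometries and harmonic frequencies; in this class two molecules meet at the saddle point. No vibration is ever at rest; what all of them keep at absolute zero is the zero-point energy, and its change enters the barrier. With zero-point energy the barrier of this step reads 5.1 kcal/mol, in electronic energy 4.3 kcal/mol: they differ by the correction, +0.8 kcal/mol. In the 167 steps counted for this class the median correction is +0.9 kcal/mol, four in five from +0.5 kcal/mol to +1.2 kcal/mol; this step's correction lies inside that range. With only the electronic barrier of a further step in hand: add 0.9 kcal/mol, keep 0.4 kcal/mol as margin; at least four of five counted steps lay inside. On this step the rule predicts 5.2 kcal/mol, the calculation finds 5.1 kcal/mol, 0.1 kcal/mol away, inside the margin.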